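In `O=[C:4]=[C:1](c1ccoc1)/[CH:6]=[CH:7]\[CH:3]=[CH2:8]>>O=[C:4]1[CH2:8][CH:3]=[CH:7][CH:6]=[C:1]1c1ccoc1`, the reacting atom C1 carries a furan ring, joined through the ring carbon beta to the ring oxygen, and C4, the ketene carbon, stands next to C1 with an oxygen as its one other neighbour. The step drawn here, read from left to right, is a six-electron ring closure of a dienylketene to a cyclohexa-2,4-dienone. The reactant is an open chain of six carbons, running from C4 through C1, C6, C7 and C3 to C8. Three carbon-carbon double bonds lie along this chain: C4-C1 in the ketene unit, C6-C7 in the middle and C3-C8 at the methylene end. The C6-C7 double bond is drawn cis, with C1 and C3 on the same side of it. The furan ring is the one substituent on the chain. C6, C7 and C3 each carry one hydrogen, C8 carries two and C4 carries none. The oxygen on C4 and the furan ring on C1 stay in place across the arrow, and every hydrogen stays on its carbon. One new bond forms, C4-C8, between the two ends of the chain. C4-C1, C6-C7 and C3-C8 each drop to a single bond. C1-C6 and C7-C3 each rise to a double bond. What is new in `O=[C:4]1[CH2:8][CH:3]=[CH:7][CH:6]=[C:1]1c1ccoc1` is a six-membered ring closed by the C4-C8 bond: C4 is now a ring carbonyl carbon, C8 a saturated methylene carbon, and C1 an alkene carbon bearing the furan ring. Barriers from the reactant at its lowest located minimum, in electronic energy, in the gas phase, on geometries optimised at B3LYP-D3(BJ)/def2-SVP. The barrier of this step: 9.1 kcal/mol at B3LYP-D3(BJ)/def2-SVP; 10.5 kcal/mol at B3LYP-D3(BJ)/def2-TZVP; the move, +1.4 kcal/mol. In its class, 63 steps computed alike, the same change comes to +1.3 kcal/mol in the median and to between +0.9 kcal/mol and +1.7 kcal/mol in eight of ten: this step lies inside that span. The barrier at B3LYP-D3(BJ)/def2-SVP with the class's median added came within 0.4 kcal/mol of the barrier at B3LYP-D3(BJ)/def2-TZVP in eight of ten or more of these steps: allow for as much on a next step of the class. Held against this step: the sum, 10.4 kcal/mol, lies 0.1 kcal/mol from the barrier at B3LYP-D3(BJ)/def2-TZVP, 10.5 kcal/mol: inside the allowance.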